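Two bonds have to be made between `c1ccc([N+:4](=[CH2:8])[O-:2])cc1` and `C[C:1]([N+](=O)[O-])=[CH2:6]`, and a look at the labels tells you the choice. C8 and O2 each need a new partner, and C1 and C6 are the two candidates. Pair them one way and C8-C1 forms with O2-C6; pair them the other way and C8-C6 forms with O2-C1. And what gets broken? In the drawing no bond is lost outright: C8-N4 drops to a single bond, and C1-C6 drops to a single bond.

The atoms in play are the same five on every route: C8, N4 and O2 from one molecule, C1 and C6 from the other. C1 carries the methyl and the nitro group, N4 carries the phenyl ring, and both pairings close a five-membered ring. Each pairing also comes in two forms, exo and endo. You therefore have four paths from one starting pair: the exo substituted carbon at carbon path, the exo substituted carbon at oxygen path, the endo substituted carbon at carbon path and the endo substituted carbon at oxygen path. The substituted carbon is C1, and the name tells you whether it takes C8 or O2. Both paths with C1 at carbon end in `C[C@@:1]1([N+](=O)[O-])[CH2:6][O:2][N:4](c2ccccc2)[CH2:8]1`. With C1 at oxygen, the exo form ends in `C[C@@]1([N+](=O)[O-])CCN(c2ccccc2)O1` and the endo form in `C[C@]1([N+](=O)[O-])CCN(c2ccccc2)O1`. These are mirror images, and the hand drawn is arbitrary: each path gives both enantiomers equally. What is open? Which barrier does each path show, and what do the transition states have to say about the four routes?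

Now walk each path to its transition state. On all four, the reacting atoms form a ring of five atoms there. Fix the terms for what comes next: the charges are IAO charges and the bond orders are of Wiberg's kind, in the IAO basis, at B3LYP-D3(BJ)/def2-SVP.

Begin with C8-C1 and O2-C6 in the exo form: on average the two forming bonds stand at 36% of their change in bond order at the transition state of the exo substituted carbon at carbon path. How high is the barrier that goes with it? Here the level is ωB97M-V/def2-TZVP//B3LYP-D3(BJ)/def2-SVP in the gas phase, energies are told in electronic energy and a barrier is measured from the separated molecules, save where something else is named. For this path the calculation comes to a 5.2 kcal/mol barrier in electronic energy above the separated molecules at ωB97M-V/def2-TZVP//B3LYP-D3(BJ)/def2-SVP in the gas phase on the exo substituted carbon at carbon path.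

Now keep the exo form and switch to C8-C6 and O2-C1: on average the two forming bonds stand at 31% of their change in bond order at the transition state of the exo substituted carbon at oxygen path. This path has a 4.3 kcal/mol barrier in electronic energy above the separated molecules at ωB97M-V/def2-TZVP//B3LYP-D3(BJ)/def2-SVP in the gas phase on the exo substituted carbon at oxygen path.

Return to C8-C1 and O2-C6, this time in the endo form: on average the two forming bonds stand at 36% of their change in bond order at the transition state of the endo substituted carbon at carbon path. Here you meet a 4.8 kcal/mol barrier in electronic energy above the separated molecules at ωB97M-V/def2-TZVP//B3LYP-D3(BJ)/def2-SVP in the gas phase on the endo substituted carbon at carbon path.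

That leaves C8-C6 and O2-C1 in the endo form: on average the two forming bonds stand at 32% of their change in bond order at the transition state of the endo substituted carbon at oxygen path. This path has a 4.0 kcal/mol barrier in electronic energy above the separated molecules at ωB97M-V/def2-TZVP//B3LYP-D3(BJ)/def2-SVP in the gas phase on the endo substituted carbon at oxygen path.

Where does that leave the fork? Put the two paths with C1 at oxygen beside each other: the barrier in electronic energy above the separated molecules at ωB97M-V/def2-TZVP//B3LYP-D3(BJ)/def2-SVP in the gas phase of the exo substituted carbon at oxygen path and that of the endo substituted carbon at oxygen path lie 0.3 kcal/mol apart, which counts as about the same. The endo substituted carbon at oxygen path and the exo substituted carbon at oxygen path lie too close to name a winner. Across all four you have a range of 1.2 kcal/mol between the lowest and the highest value of the barrier in electronic energy above the separated molecules at ωB97M-V/def2-TZVP//B3LYP-D3(BJ)/def2-SVP in the gas phase in the series. How do other pairs compare? The barrier in electronic energy above the separated molecules at ωB97M-V/def2-TZVP//B3LYP-D3(BJ)/def2-SVP in the gas phase on the exo substituted carbon at carbon path, 5.2 kcal/mol, is higher than that on the endo substituted carbon at oxygen path, 4.0 kcal/mol. The barrier in electronic energy above the separated molecules at ωB97M-V/def2-TZVP//B3LYP-D3(BJ)/def2-SVP in the gas phase on the exo substituted carbon at carbon path, 5.2 kcal/mol, and that on the exo substituted carbon at oxygen path, 4.3 kcal/mol, are about the same. And the two endo forms? The barrier in electronic energy above the separated molecules at ωB97M-V/def2-TZVP//B3LYP-D3(BJ)/def2-SVP in the gas phase of the endo substituted carbon at carbon path and that of the endo substituted carbon at oxygen path lie 0.8 kcal/mol apart, which counts as about the same.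

What can you see at the transition states themselves? Ask about the balance between the two new bonds: in rising order of the synchronicity at the transition state: the endo substituted carbon at oxygen path, 0.67, and the exo substituted carbon at oxygen path, 0.67, about the same; the exo substituted carbon at carbon path, 0.84, and the endo substituted carbon at carbon path, 0.85, about the same. On the paths with C1 at oxygen, which bond has come further? At the transition state of the endo substituted carbon at oxygen path, C8-C6 is further along than O2-C1, and at the transition state of the exo substituted carbon at oxygen path, C8-C6 is further along than O2-C1. Where do these saddle points stand on the way from the starting molecules to the ring? The transition state is early in all four paths.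

Now the charges. O2 is drawn with the negative charge in `[CH2:8]=[N+:4]([O-:2])c1ccccc1`. What does it hold at the saddle point? In rising order of the charge on O2 at the transition state: the endo substituted carbon at oxygen path, -0.43 e, and the exo substituted carbon at oxygen path, -0.43 e, about the same; the endo substituted carbon at carbon path, -0.40 e, and the exo substituted carbon at carbon path, -0.40 e, about the same. Then look at the alkene carbons in the exo forms. C1 shows a charge of -0.01 e on C1 at the transition state of the exo substituted carbon at carbon path and a charge of 0.09 e on C1 at the transition state of the exo substituted carbon at oxygen path. C6 shows a charge of -0.17 e on C6 at the transition state of the exo substituted carbon at carbon path and a charge of -0.29 e on C6 at the transition state of the exo substituted carbon at oxygen path. The endo forms give you the same two atoms to check. C1 shows a charge of 0.00 e on C1 at the transition state of the endo substituted carbon at carbon path and a charge of 0.09 e on C1 at the transition state of the endo substituted carbon at oxygen path.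

What does the closed ring give you, set against the starting molecules? In rising order of the reaction energy in electronic energy between the separate, relaxed molecules of the two sides at ωB97M-V/def2-TZVP//B3LYP-D3(BJ)/def2-SVP in the gas phase: the endo substituted carbon at oxygen path, -42.6 kcal/mol, and the exo substituted carbon at oxygen path, -42.6 kcal/mol, about the same; the endo substituted carbon at carbon path, -38.4 kcal/mol, and the exo substituted carbon at carbon path, -38.4 kcal/mol, about the same.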